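Start with the groups. In `CO[C:1]([CH:7]=[CH2:6])=[CH2:4]` a methoxy group sits on C1, C1 is double-bonded to the methylene end C4, and C7 joins C1 to the other methylene end, C6. In `CO/[CH:8]=[CH:2]/C=O` a methoxy group sits on C8 and a formyl group on C2, the two carbons of its carbon-carbon double bond.

What do these two molecules become? As a whole, the step runs `CO[C:1]([CH:7]=[CH2:6])=[CH2:4].CO/[CH:8]=[CH:2]/C=O>>CO[C:1]1=[CH:7][CH2:6][C@H:2](C=O)[C@@H:8](OC)[CH2:4]1`. As drawn, from left to right, this step is a Diels-Alder reaction.

Which bonds change? C6-C2 and C4-C8 are the new bonds, and they close a six-membered ring. C1-C4, C6-C7 and C2-C8 each drop to a single bond, and C7-C1 rises to a double bond. The methoxy group on C1 ends up on that new double bond, and the formyl and methoxy groups on C2 and C8 stay on neighbouring ring atoms.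

Where does the geometry come from? The saddle point and the minima on both sides were optimised at B3LYP-D3(BJ)/def2-SVP, and every other level here is a single point on those geometries. At that saddle point the reacting atoms form a ring of six atoms, and the shape is endo, with the formyl group as reference, and s-cis. Two questions stay open. What does going from that level to each of the others do to the barrier? And what height does each level then give?

The setting, unless another is named: electronic energy, B3LYP-D3(BJ)/def2-SVP, the gas phase, with a barrier measured from the separated molecules. Take first the level that changes the basis set and keeps the dispersion term. Set against B3LYP-D3(BJ)/def2-SVP, B3LYP-D3(BJ)/6-31G(d)//B3LYP-D3(BJ)/def2-SVP moves the barrier, counted from the separated molecules, by 0.0 kcal/mol: the two values count as about the same; both barriers are in electronic energy in the gas phase.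

What does the dispersion term itself do? At B3LYP-D3(BJ)/def2-SVP, in electronic energy, the D3(BJ) dispersion term lowers the barrier, counted from the separated molecules, by 10.1 kcal/mol.

Now change the basis set and leave that term out. Set against B3LYP-D3(BJ)/def2-SVP, B3LYP/6-31G(d)//B3LYP-D3(BJ)/def2-SVP raises the barrier, counted from the separated molecules, by 10.1 kcal/mol; both barriers are in electronic energy in the gas phase.

The last level has a different functional and a different basis set. Set against B3LYP-D3(BJ)/def2-SVP, ωB97X-D/6-311+G(d,p)//B3LYP-D3(BJ)/def2-SVP raises the barrier, counted from the separated molecules, by 6.4 kcal/mol; both barriers are in electronic energy in the gas phase.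

How high is the barrier at each level? The geometry's own level gives the step a 13.7 kcal/mol barrier at B3LYP-D3(BJ)/def2-SVP in the gas phase, in electronic energy, above the separated molecules. With the basis set changed, the step has a 13.7 kcal/mol barrier at B3LYP-D3(BJ)/6-31G(d)//B3LYP-D3(BJ)/def2-SVP in the gas phase, in electronic energy, above the separated molecules. With the dispersion term left out and the original basis set, it has a 23.8 kcal/mol barrier at B3LYP/def2-SVP//B3LYP-D3(BJ)/def2-SVP in the gas phase, in electronic energy, above the separated molecules. With both changes, it has a 23.8 kcal/mol barrier at B3LYP/6-31G(d)//B3LYP-D3(BJ)/def2-SVP in the gas phase, in electronic energy, above the separated molecules. The last level gives a 20.1 kcal/mol barrier at ωB97X-D/6-311+G(d,p)//B3LYP-D3(BJ)/def2-SVP in the gas phase, in electronic energy, above the separated molecules.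

What separates the two sides of the step? The same five levels, in the same order, answer this too. The geometry's own level gives a reaction energy of -36.2 kcal/mol at B3LYP-D3(BJ)/def2-SVP in the gas phase, in electronic energy, between the separate, relaxed molecules of the two sides. Next stands a reaction energy of -36.2 kcal/mol at B3LYP-D3(BJ)/6-31G(d)//B3LYP-D3(BJ)/def2-SVP in the gas phase, in electronic energy, between the separate, relaxed molecules of the two sides. Then comes a reaction energy of -28.6 kcal/mol at B3LYP/def2-SVP//B3LYP-D3(BJ)/def2-SVP in the gas phase, in electronic energy, between the separate, relaxed molecules of the two sides. After it stands a reaction energy of -28.7 kcal/mol at B3LYP/6-31G(d)//B3LYP-D3(BJ)/def2-SVP in the gas phase, in electronic energy, between the separate, relaxed molecules of the two sides. The last of the five gives a reaction energy of -38.6 kcal/mol at ωB97X-D/6-311+G(d,p)//B3LYP-D3(BJ)/def2-SVP in the gas phase, in electronic energy, between the separate, relaxed molecules of the two sides.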